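What does this step do to its atoms, `O[C:5](O)=[O:8].C=[CH:6][NH2:9]>>C=[CH:6][O:8][C:5](O)(O)[NH2:9]`, and how high is its barrier?

The bonds change in a ring of four atoms at the saddle point: C5, N9, C6 and O8. The bonds that change in this step: a carbon-nitrogen bond forms, a carbon-oxygen bond forms, a carbon-nitrogen bond breaks and a carbon-oxygen double bond becomes a single bond; the members of its class, steps that start from two molecules, drawn from a public data set and recomputed here, share this pattern. The class takes in which changing bonds share an atom and leaves out all else in a structure; in size the members go up to 10 non-hydrogen atoms.

Take the two molecules in turn. One molecule is carbonic acid. Its central carbon, C5, bears two hydroxyl groups and a double bond to O8. C5 carries no hydrogen, each hydroxyl oxygen carries one, and O8 has C5 as its sole neighbour. The other molecule is vinylamine, a chain of two carbons joined by a double bond with an amino group on one of them. That carbon is C6: it bears one hydrogen, the double bond to a methylene end, and the nitrogen N9. N9 carries two hydrogens, and C6 is its sole heavy neighbour.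

Each molecule brings two of the four ring atoms: C5 and O8 from the acid, C6 and N9 from the amine. N9-C6 breaks, and N9 finds a new partner in C5: the new bond is C5-N9. O8 finds a new partner in C6: the new bond is O8-C6. C5-O8 drops to a single bond.

The product is one molecule. C5 now bears four single bonds, to N9, to O8 and to its two hydroxyl groups, and O8 links C5 to C6.

In this class two molecules meet at the saddle point; its barriers here are measured from the separated molecules, at B3LYP-D3(BJ)/def2-SVP, on that level's own geometries and harmonic frequencies, each gas ideal at 1 atm, 298.15 K. The Gibbs free energy of activation is the electronic barrier plus the changes in zero-point energy and thermal enthalpy, plus the entropy term, which is minus the temperature times the change in entropy. This step has an electronic barrier of 65.4 kcal/mol; in free energy it stands at 77.1 kcal/mol: a correction of +11.7 kcal/mol. At the saddle point the two partners travel and tumble as one body; the free motion that is lost shows in the entropy term, +12.4 kcal/mol by itself. Among 120 steps of this class the correction runs from +11.8 kcal/mol to +15.4 kcal/mol in four cases of five, with +14.0 kcal/mol as its median; the step told here lies under that range. The rule to carry over: electronic barrier plus 14.0 kcal/mol gives the barrier in free energy, within 2.2 kcal/mol for at least four in five counted steps. Checked on this step itself: 79.4 kcal/mol from the rule, 77.1 kcal/mol from the calculation, a distance of 2.3 kcal/mol, outside the margin.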